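`C/[CH:10]=[CH:8]\CO.Fc1c(F)c(F)c([C:9](=[O:4])[O:7][OH:2])c(F)c1F>>C[C@@H:10]1[C@H:8](CO)[O:2]1.Fc1c(F)c(F)c([C:9]([OH:4])=[O:7])c(F)c1F`

`C/[CH:10]=[CH:8]\CC#N.Fc1c(F)c(F)c([C:9](=[O:4])[O:7][OH:2])c(F)c1F>>C[C@H:10]1[C@@H:8](CC#N)[O:2]1.Fc1c(F)c(F)c([C:9]([OH:4])=[O:7])c(F)c1F`

One class holds both reactions shown: taken from left to right as drawn, either one is an epoxidation of an alkene by a peracid (the Prilezhaev reaction).

The single change between the two structures is the group on C8: a hydroxymethyl group in the hydroxymethyl member, a cyanomethyl group in the cyanomethyl member. The left-hand side of each reaction holds two molecules. One is the alkene, with its double bond between C10 and C8 and a methyl group on C10. The other is the peracid, built on a benzene ring bearing five fluorine atoms; C9 is its carbonyl carbon, double-bonded to O4 and single-bonded to O7, and the chain runs from O7 to O2 to H2. The right-hand side also holds two molecules: an epoxide, a three-membered ring of two carbons and one oxygen, and the carboxylic acid on the same fluorinated ring. The epoxide ring is made up of C10, C8 and O2, and the acid carries the former H2 on O4. In both members C10-O2, C8-O2 and H2-O4 form, and O2-H2 and O2-O7 break. C10-C8 drops to a single bond and C9-O4 drops to a single bond, while O7-C9 rises to a double bond. The changed group sits on C8 on each side, directly on an atom whose bonds change: an alkene carbon on the left, an epoxide ring carbon on the right. Its methylene carbon is the atom bonded to C8; the hydroxyl oxygen in the hydroxymethyl member and the cyano carbon in the cyanomethyl member stand one bond beyond it.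

The same structures, those optimised at B3LYP-D3(BJ)/def2-SVP, are used at both levels; what is compared throughout is the electronic reaction energy in the gas phase; which member has the lower, that is the more negative, reaction energy is said only for differences above 1.0 kcal/mol; either member's reaction energy is a difference between the separate, relaxed molecules of the two sides: right-hand side less left-hand side.

Taken at B3LYP-D3(BJ)/def2-SVP, the reaction energy is -54.7 kcal/mol in the hydroxymethyl member's case and -51.8 kcal/mol in the cyanomethyl member's; the difference comes to 2.9 kcal/mol, and the lower value belongs to the hydroxymethyl member.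

The reaction energies at ωB97M-V/def2-TZVP are -56.0 kcal/mol (the hydroxymethyl member) and -53.6 kcal/mol (the cyanomethyl member); the two differ by 2.4 kcal/mol, with the hydroxymethyl member the lower.

The difference, the cyanomethyl member's reaction energy less the hydroxymethyl member's, is what a formal exchange would cost or give: the cyanomethyl member's reaction forwards together with the hydroxymethyl member's backwards.

Putting ωB97M-V/def2-TZVP in place of B3LYP-D3(BJ)/def2-SVP shifts the hydroxymethyl member's reaction energy by -1.3 kcal/mol and the cyanomethyl member's by -1.8 kcal/mol; the difference reads +2.9 kcal/mol at B3LYP-D3(BJ)/def2-SVP and +2.4 kcal/mol at ωB97M-V/def2-TZVP and so changes by 0.5 kcal/mol.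

The count for this class covers 570 pairs built from 412 reactions: one reaction energy shifts by 1.8 kcal/mol and a pair's difference by 0.2 kcal/mol (median sizes); in eight pairs out of ten the difference changes by 0.5 kcal/mol at most; ranking is possible at B3LYP-D3(BJ)/def2-SVP for 314 pairs: at ωB97M-V/def2-TZVP the ranking comes out the same in 289, opposite in none, too close to call in 25; that count includes this pair.

If the pair is a new one of this class, no correction is applied: the difference at B3LYP-D3(BJ)/def2-SVP is taken over at ωB97M-V/def2-TZVP, and eight times out of ten that misses by 0.5 kcal/mol or less; in 289 of the 314 ranked pairs the lower member stays the same; one reaction energy alone shifts by 1.8 kcal/mol in the median, at least double the 0.2 kcal/mol of a difference; the counts compare one setting with the other and give no verdict on either level.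

Carried over unchanged, this pair's difference would be off by 0.5 kcal/mol, within the 0.5 kcal/mol allowed; the ranking is the same both times: the hydroxymethyl member lies lower at B3LYP-D3(BJ)/def2-SVP and at ωB97M-V/def2-TZVP.

How often such an estimate holds was counted on some computed cases of the class; for further cases it may hold less often.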